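Look at `C[C@H:4]1[CH:7]=[C:2](c2cccc(C#N)c2)[CH2:1][S:3]1(=O)=O` and read off what sits on each atom of the ring. The ring has five members. Going round it, you meet S3, C1, C2, C7 and C4. S3 carries two oxygens. C1 is a methylene joined to S3 and C2. C2 carries a phenyl ring with a cyano group at its meta position, and a double bond joins it to C7, which bears one hydrogen. C4 closes the ring back to S3, and it carries a methyl group and one hydrogen.

So what has to happen? C4-S3 breaks, C1-S3 breaks, and sulfur dioxide leaves. The four carbons stay joined as a chain. C4-C7 rises to a double bond, C2-C1 rises to a double bond, and C7-C2 drops to a single bond. Written out, the step is `C[C@H:4]1[CH:7]=[C:2](c2cccc(C#N)c2)[CH2:1][S:3]1(=O)=O>>C/[CH:4]=[CH:7]/[C:2](c1cccc(C#N)c1)=[CH2:1].O=[S:3]=O`.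

Where is the fork, then? The changing bonds are the same on both paths, and the paths differ in the geometry about the C4-C7 double bond of the product. The E-alkene path ends in `C=C(/C=C/C)c1cccc(C#N)c1`, the Z-alkene path in `C=C(/C=C\C)c1cccc(C#N)c1`, and each also gives `O=S=O`.

What would you expect from the structures alone? The forecaster pictured two ways for the methyl group on C4 to swing. Outward, the methyl would sit in open space and give the E geometry. Inward, it would give the Z geometry, and the forecaster mistakenly saw it pressing toward C7 and toward C2 with its aryl ring, when in fact an inward methyl crowds the C1 methylene and the aryl ring points away. From that mistaken picture, the forecaster reasoned that the aryl ring would have to twist to avoid the methyl. The forecaster judged that the cyano group would act equally on both paths, and that nothing would offer a compensating attraction for the inward rotation. The forecaster expected that the E-alkene path would have the lower barrier, and that the gap would be the penalty of the supposed contact between methyl and aryl group in the inward transition state.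

Now the energies: the level is ωB97M-V/def2-TZVP//B3LYP-D3(BJ)/def2-SVP in the gas phase and the energies are given in electronic energy, unless something else is named; a barrier is counted from the reactant at its lowest located minimum. The blind forecast that the E-alkene path would have the lower barrier holds: the barrier in electronic energy above the reactant at its lowest located minimum at ωB97M-V/def2-TZVP//B3LYP-D3(BJ)/def2-SVP in the gas phase on the E-alkene path, 31.9 kcal/mol, is lower than that on the Z-alkene path, 37.7 kcal/mol. As for the size of the gap, the blind forecast of 4.0 kcal/mol for the gap by which the E-alkene path would lie below the other, both barriers taken in electronic energy above the reactant at its lowest located minimum at ωB97M-V/def2-TZVP//B3LYP-D3(BJ)/def2-SVP in the gas phase, came out 1.8 kcal/mol too small, which counts as a hit.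

The E-alkene path is favoured over the Z-alkene path, of the paths computed, and the barrier in electronic energy above the reactant at its lowest located minimum at ωB97M-V/def2-TZVP//B3LYP-D3(BJ)/def2-SVP in the gas phase of the Z-alkene path lies 5.8 kcal/mol above that of the E-alkene path.

What do the two saddle points look like? Start with the E-alkene path, where the optimised structure has lengths of 2.47 Å for C4-S3 and 2.10 Å for C1-S3 at the E-alkene transition state. To say how far a bond has come, you need a measure: the bond orders are of Wiberg's kind, in the IAO basis, at B3LYP-D3(BJ)/def2-SVP. Which of the two breaking bonds has moved on at this saddle point? At the E-alkene transition state, C1-S3 is less advanced than C4-S3. Now the Z-alkene path, with lengths of 2.50 Å for C4-S3 and 2.19 Å for C1-S3 at the Z-alkene transition state. At the Z-alkene transition state, C4-S3 is further along than C1-S3.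

Set the two side by side. How far has each saddle point come overall? The mean share of their change in bond order that the two breaking bonds have made at the Z-alkene transition state, 57%, is larger than that at the E-alkene transition state, 51%. On the place along the path, the transition state is central in both paths. How evenly do the two bonds break? The synchronicity at the E-alkene transition state, 0.76, and that at the Z-alkene transition state, 0.80, are about the same.

What about the overall step, from the ring to the separated products? The reaction energy in electronic energy between the separate, relaxed molecules of the two sides at ωB97M-V/def2-TZVP//B3LYP-D3(BJ)/def2-SVP in the gas phase on the E-alkene path, 17.2 kcal/mol, is lower than that on the Z-alkene path, 19.7 kcal/mol. One more pair of barriers belongs here: the barrier in electronic energy above the reactant at its lowest located minimum at B3LYP-D3(BJ)/def2-SVP in the gas phase on the Z-alkene path, 23.3 kcal/mol, is higher than that on the E-alkene path, 18.9 kcal/mol.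

Does the C1-S3 distance at the transition state go along with the barrier here?

In this pair the lower barrier in electronic energy above the reactant at its lowest located minimum at ωB97M-V/def2-TZVP//B3LYP-D3(BJ)/def2-SVP in the gas phase goes with the shorter C1-S3 distance at the transition state.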